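In `N#C[C:2]1=[C:8](C#N)[C@:4]2(c3ccc(Cl)cc3)[CH:9]=[CH:5][C@H:10]1[CH2:3][CH2:7]2>>N#C[c:2]1[c:8](C#N)[c:4](-c2ccc(Cl)cc2)[cH:9][cH:5][cH:10]1.[CH2:3]=[CH2:7]`, the bonds that have to be broken are C4-C7 and C10-C3, and the bond that has to be made is the second bond between C3 and C7. As drawn, from left to right, this step is a retro-Diels-Alder loss of an alkene from a bicyclooctadiene to an arene. The reactant is a bicyclic skeleton with two bridgehead carbons, C4 and C10, joined by three two-carbon bridges. One bridge is C2-C8, drawn as a double bond, with C8 attached to C4 and C2 attached to C10; each of these two carbons bears a cyano group. A second bridge is C5-C9, also drawn as a double bond, with C9 attached to C4 and C5 attached to C10; each of these two carbons bears a hydrogen. The third bridge is saturated: the two methylene carbons C3 and C7, with C7 attached to C4 and C3 attached to C10. The bridgeheads differ in what they carry: C4 bears a para-chlorophenyl group and C10 bears a hydrogen. The two bonds that break tie the saturated bridge to the bridgeheads, and their loss releases C3 and C7 as ethene, in which C3-C7 rises to a double bond. Within the remaining six carbons, C4-C8, C4-C9, C2-C10 and C10-C5 gain double-bond character, while C8-C2 and C5-C9 give up double-bond character. New in the other product is a benzene ring made of C2, C8, C4, C9, C5 and C10, with cyano groups on C2 and C8, the para-chlorophenyl group on C4, and a hydrogen on each of C9, C5 and C10. Barriers from the reactant at its lowest located minimum, in electronic energy, in the gas phase, on geometries optimised at B3LYP-D3(BJ)/def2-SVP. Between B3LYP-D3(BJ)/def2-SVP and ωB97M-V/def2-TZVP this step's barrier moves by +6.8 kcal/mol: from 28.2 kcal/mol to 35.0 kcal/mol. Eight of ten of the 112 steps of its class computed alike show a move between +5.8 kcal/mol and +7.9 kcal/mol, with a median of +6.6 kcal/mol: this step lies inside that span. What to allow for on a next step of this class computed alike: 1.3 kcal/mol around the barrier at B3LYP-D3(BJ)/def2-SVP with the class's median added, as in eight of ten or more of these steps. On this step itself 28.2 kcal/mol with the median added gives 34.8 kcal/mol, 0.2 kcal/mol from the 35.0 kcal/mol at ωB97M-V/def2-TZVP: within that allowance; without the median added the miss is 6.8 kcal/mol; this step is one of the 112 steps counted.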